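`CC(C)/[CH:6]=[S+:5]/[O-:9].O=C[CH:1]=[CH2:4]`

Two new bonds have to be made in this step, C6-C1 and O9-C4, and the reaction as drawn is `CC(C)/[CH:6]=[S+:5]/[O-:9].O=C[CH:1]=[CH2:4]>>CC(C)[C@H:6]1[S:5][O:9][CH2:4][C@H:1]1C=O`. Neither bond exists on the left: C6 and O9 belong to one molecule, C1 and C4 to the other. In `CC(C)/[CH:6]=[S+:5]/[O-:9]`, C6 carries the isopropyl group and one hydrogen and is doubly bonded to S5, which bears a formal positive charge; S5 is singly bonded to O9, which bears a formal negative charge. In `O=C[CH:1]=[CH2:4]`, C1 carries the formyl group and one hydrogen and is doubly bonded to C4, the methylene end. Of the drawn double bonds, C6-S5 drops to a single bond and C1-C4 drops to a single bond. S5-O9 is drawn as a single bond on both sides, while the formal charges on S5 and O9 appear only on the left. No bond is drawn as broken outright, and every atom of the two molecules reappears on the right.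

The drawn product `CC(C)[C@H:6]1[S:5][O:9][CH2:4][C@H:1]1C=O` holds a five-membered ring. Going round it, the atoms run C6, S5, O9, C4, C1 and back to C6, with the isopropyl group on C6 and the formyl group on C1. As drawn, from left to right, this step is a 1,3-dipolar cycloaddition of a sulfine (a thiocarbonyl oxide) to an alkene. In the calculation the transition state is endo, with the formyl C=O s-trans to the reacting C1-C4 double bond, and its reacting atoms form a ring of five atoms.

What stays open is this. Where on the path does the transition state lie? How high does it stand above the complex of the two partners? How far does the product end lie beneath that top? And do the two new bonds change together or one after the other?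

For what comes, the level is B3LYP-D3(BJ)/def2-SVP in the gas phase and the energies are given in electronic energy, unless something else is named; a barrier is counted from the complex of the two partners. By bond order is meant the Wiberg bond order in the IAO basis, by charge the IAO charge. What there is to look at along the path is the pair of gaps that have to close, the one between C6 and C1 and the one between O9 and C4, and the bond order across each. At 2% of the stretch of the path in which the bonds change the electronic energy at B3LYP-D3(BJ)/def2-SVP in the gas phase is 3.1 kcal/mol above the complex of the two partners, with C6-C1 at 2.81 Å (bond order 0.04), O9-C4 at 2.46 Å (0.10).

Next in view is the top of the climb. The transition state comes at 48% of the stretch of the path in which the bonds change. The calculation places at this saddle point a barrier of 12.1 kcal/mol in electronic energy above the complex of the two partners at B3LYP-D3(BJ)/def2-SVP in the gas phase, right beside a barrier of 20.4 kcal/mol in electronic energy above the complex of the two partners at ωB97M-V/def2-TZVP//B3LYP-D3(BJ)/def2-SVP in the gas phase. Judged by how far the bond changes have come, the transition state is early, and the path has a single stage.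

And the two new bonds, do they change together or one after the other? O9-C4 reaches half of its change at 49% of the stretch of the path in which the bonds change, and C6-C1 reaches half of its change at 64% of that stretch.

The two distances and their bond orders are the things to read again at this height. At 49% of the stretch of the path in which the bonds change the electronic energy at B3LYP-D3(BJ)/def2-SVP in the gas phase is 12.1 kcal/mol above the complex of the two partners, with C6-C1 at 2.37 Å (bond order 0.30), O9-C4 at 1.89 Å (0.50). The point at 49% of that stretch is not the path's end: its energy stands 39.8 kcal/mol above the minimum at the product end of the path. The calculation gives a reaction energy of -27.7 kcal/mol in electronic energy between the minima at the two ends of the path at B3LYP-D3(BJ)/def2-SVP in the gas phase. A basis as small as def2-SVP describes oxidised sulfur poorly. B3LYP-D3(BJ)/def2-SVP puts this step's reaction energy too low: on the same geometries ωB97M-V/def2-TZVP gives -23.6 kcal/mol.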